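`C/[N:6]=[N+:7](\C)[N-:2]C(=O)C(F)(F)F.COC(=O)[CH:9]=[CH2:8]>>COC(=O)[C@@H:9]1[N:6](C)[N:7](C)[N:2](C(=O)C(F)(F)F)[CH2:8]1`

`C/[N:6]=[N+:7](\C)[N-:2]C(=O)C(F)(F)F.N#CC[CH:9]=[CH2:8]>>C[N:6]1[N:7](C)[N:2](C(=O)C(F)(F)F)[CH2:8][C@H:9]1CC#N`

The two reactions drawn here belong to one class: read from left to right, each is a 1,3-dipolar cycloaddition of an azimine to an alkene.

The single change between the two structures is the group on C9. In the methoxycarbonyl member that group is a methoxycarbonyl group, whose carbonyl carbon is bonded directly to C9; in the cyanomethyl member it is a cyanomethyl group, in which a methylene carbon joins C9 to the cyano group. C9 is itself a reacting atom, and the varied group stands on an atom that gains a bond. The other alkene carbon, C8, is a terminal methylene in both members and carries no substituent. The azimine is the same molecule in both reactions: a chain of three nitrogen atoms, N6, N7 and N2. N6 bears a methyl group and is double-bonded to N7; N7 bears another methyl group and a formal positive charge; N2 bears a formal negative charge and a trifluoroacetyl group. In both reactions N6-C9 forms and N2-C8 forms, joining the ends of the azimine chain to the two alkene carbons. N6-N7 drops to a single bond, and C9-C8 drops to a single bond. The formal charges on N7 and N2 are gone in the products as drawn. Each product is a saturated five-membered ring of three nitrogen atoms and two carbon atoms. The nitrogen atoms keep their methyl and trifluoroacetyl groups, and C9 keeps the varied group.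

Electronic energy and the gas phase apply to every barrier here; gaps of 1.0 kcal/mol or less are left uncalled; each structure is the one optimised at B3LYP-D3(BJ)/def2-SVP, whatever the level of its energy; either member's barrier starts from the separated molecules. The members are compared by their endo transition states, and the exo ones are left out.

At M06-2X/def2-TZVP the barrier is 5.9 kcal/mol for the methoxycarbonyl member and 14.5 kcal/mol for the cyanomethyl member; the methoxycarbonyl member's is the lower by 8.6 kcal/mol.

At ωB97M-V/def2-TZVP, the methoxycarbonyl member has a barrier of 5.6 kcal/mol and the cyanomethyl member one of 14.0 kcal/mol: the methoxycarbonyl member has the lower barrier, by 8.4 kcal/mol.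

The barriers move by -0.3 kcal/mol for the methoxycarbonyl member and by -0.5 kcal/mol for the cyanomethyl member between M06-2X/def2-TZVP and ωB97M-V/def2-TZVP; the gap, the cyanomethyl member's barrier less the methoxycarbonyl member's, goes from +8.6 kcal/mol to +8.4 kcal/mol: a move of 0.2 kcal/mol.

With 210 pairs of 168 reactions of this class counted, barriers move by 0.5 kcal/mol in the median, gaps by 0.2 kcal/mol, each taken without its sign; in eight of ten pairs the gap moves by 0.5 kcal/mol at most; of the 139 pairs with a called gap at M06-2X/def2-TZVP the order is the same at ωB97M-V/def2-TZVP for 128, the other way round for none and too close to call for 11; the class's count takes in this pair too.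

As for a further pair of this class, the gap at ωB97M-V/def2-TZVP is usually found within 0.5 kcal/mol of the gap at M06-2X/def2-TZVP; the barriers themselves move at least twice as far: 0.5 kcal/mol in the median against 0.2 kcal/mol; these numbers leave aside how near either level comes to the truth.

Here the gap moves by 0.2 kcal/mol, which is within the allowance of 0.5 kcal/mol; and the order stands: the lower barrier is the methoxycarbonyl member's at M06-2X/def2-TZVP and at ωB97M-V/def2-TZVP.

How often such an estimate holds was counted on some computed cases of the class; for further cases it may hold less often.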